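The forecaster could see the two drawn structures, the list of bonds that change, and the level and medium asked for; it could see no energy, no distance and no bond order from the calculation. The reactant is `CC(C)=NNC=O`, written with labels as `C[C:6](C)=[N:3][NH:4][CH:9]=O`, and the product is `[H]/[N:4]=[N:3]/[C:6](C)(C)[CH:9]=O`. In the reactant the formyl carbon C9 is bonded to N4, which also carries a hydrogen and is joined to N3. N3 in turn is doubly bonded to C6, the carbon that bears the two methyl groups. In the product C9 stands on C6. The bond N4-C9 breaks and the bond C6-C9 forms. The bond C6-N3 drops to a single bond, and N4-N3 rises to a double bond. The four reacting atoms N4, N3, C6 and C9 make up a ring of four at the transition state.

From these structures the forecaster reasoned that a formyl group must migrate across a chain of three atoms. It reasoned that the migrating carbon would have to hold on to both ends of the chain at once in a four-membered array, and that this should be costly. The forecaster thought that the carbonyl group and the lone pairs on oxygen might ease the migration somewhat. It reasoned that bending at N4 and C6 would still be demanded, and that the conjugation between the nitrogen lone pair and the carbonyl group would have to be given up. The two methyl groups on C6 were expected to hinder the approach of C9. On the geometry, the forecaster expected both changing bonds to be clearly partial at the saddle point, with the forming bond expected to be the longer of the two. The position of the transition state along the path was guessed to be central.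

The calculation can now be set beside this reasoning, beginning with geometry. At the ends of the path the calculation gives N4-C9 measuring 1.38 Å at the reactant end of the path and C6-C9 measuring 1.53 Å at the product end of the path. The saddle point shows 1.88 Å for C6-C9 and 1.57 Å for N4-C9 at the transition state. It carries a single imaginary frequency of 564i cm-1, and the path has a single stage. How far each bond has changed needs a definition: bond orders are Wiberg bond orders in the IAO basis and charges are IAO charges, at B3LYP-D3(BJ)/def2-SVP. The calculation gives a bond order of 0.53 for C6-C9 at the transition state and a bond order of 0.77 for N4-C9. The two bonds of the chain show a bond order of 1.59 for N4-N3 and a bond order of 1.18 for C6-N3. Expressed as progress, C6-C9 has covered 56% of the way to its product bond order, and N4-C9 has covered 36% of the way to its product bond order. The calculation also gives a synchronicity of 0.78 at the transition state. The migrating carbon has a charge of 0.30 e on C9 at the reactant end of the path and then a charge of 0.22 e on C9 at the transition state.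

The question of height remains, and it needs a convention: barriers are counted from the minimum at the reactant end of the path; unless something else is named they are given in electronic energy, in the gas phase, at M06-2X/def2-TZVP//B3LYP-D3(BJ)/def2-SVP. The calculation gives a barrier of 62.9 kcal/mol in electronic energy above the minimum at the reactant end of the path at M06-2X/def2-TZVP//B3LYP-D3(BJ)/def2-SVP in the gas phase. For the step as a whole it gives a reaction energy of 19.2 kcal/mol in electronic energy between the minima at the two ends of the path at M06-2X/def2-TZVP//B3LYP-D3(BJ)/def2-SVP in the gas phase.

The guesses can be taken one by one. On the height of the climb, the blind forecast of 48.0 kcal/mol for the barrier in electronic energy above the minimum at the reactant end of the path at M06-2X/def2-TZVP//B3LYP-D3(BJ)/def2-SVP in the gas phase came out 14.9 kcal/mol too low. On the new bond, the blind forecast of 2.05 Å for C6-C9 at the transition state came out 0.17 Å too long. On the bond to nitrogen, the forecast of 1.90 Å for N4-C9 came out 0.33 Å too long. On the place of the saddle point along the path, the blind forecast that the transition state would be central holds: the saddle point is central.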